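Begin at the reactant end of the path, and accept nothing that the drawing does not show: `c1c[n:8][c:4]([N:7]=[N+:2]=[N-:5])cn1>>c1c[n:8]2[n:5][n:2][n:7][c:4]2cn1`. The step drawn here, read from left to right, is an azide-tetrazole ring closure.

Check the left side atom by atom. The molecule `[N-:5]=[N+:2]=[N:7][c:4]1cncc[n:8]1` is a six-membered ring with two ring nitrogens, and N8 is one of them. C4 is the ring carbon next to N8. C4 carries a chain of three nitrogens: N7 is attached to C4, N2 stands in the middle with a formal positive charge, and N5 stands at the free end with a formal negative charge. Between N8 and N5 the left side draws no bond.

Now check the right side, `c1c[n:8]2[n:5][n:2][n:7][c:4]2cn1`. N5 is bonded to N8, and the atoms N8, N5, N2, N7 and C4 make a five-membered ring. The six-membered ring is still there, and the chain of three nitrogens is now part of the new ring. Both sides hold the same atoms, so nothing leaves the molecule. The one bond that the drawing marks as new is N8-N5.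

Distances and energies lie outside the drawing, and for those a sceptic turns to the calculation. The terms come first: energies are given in electronic energy at B3LYP-D3(BJ)/def2-SVP in the gas phase, unless something else is named, and a barrier is counted from the minimum at the reactant end of the path. As for bonds, the bond orders are of Wiberg's kind, in the IAO basis and the charges are IAO charges.

Turn to N8 and N5, the pair that the right side shows bonded. How far apart are they at the opening of the stretch in which the bonds change? 1% into the stretch of the path in which the bonds change, the electronic energy at B3LYP-D3(BJ)/def2-SVP in the gas phase stands at 13.9 kcal/mol above the minimum at the reactant end of the path; N8-N5 is 2.45 Å long (bond order 0.09).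

Where does the transition state lie? The transition state lies at 50% of the stretch of the path in which the bonds change. How high is it? The calculation arrives at a barrier in electronic energy above the minimum at the reactant end of the path at B3LYP-D3(BJ)/def2-SVP in the gas phase that comes to 21.6 kcal/mol. Beside it stands a barrier in electronic energy above the minimum at the reactant end of the path at ωB97M-V/def2-TZVP//B3LYP-D3(BJ)/def2-SVP in the gas phase that comes to 20.9 kcal/mol.

How far has the bond change come at that transition state? Judged by how far the bond change has come at the transition state, 38% (under 40% early, over 60% late), the transition state is early; the per cent of the stretch says where it lies on the way, which is another measure. And at which place in the stretch does N8-N5 reach its own midpoint? N8-N5 is half changed at 61% of the stretch of the path in which the bonds change. The path runs in one stage.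

Go back to N8 and N5 at the far side of the stretch. What length and what bond order does the calculation assign them there? 97% into the stretch of the path in which the bonds change, the electronic energy at B3LYP-D3(BJ)/def2-SVP in the gas phase stands at 6.9 kcal/mol above the minimum at the reactant end of the path; N8-N5 is 1.43 Å long (bond order 1.12). At 97% of that stretch the path is not yet at its end: the energy there lies 4.0 kcal/mol above the minimum at the product end of the path. The calculation ends on a 2.9 kcal/mol reaction energy in electronic energy between the minima at the two ends of the path at B3LYP-D3(BJ)/def2-SVP in the gas phase. On the same geometries the more reliable ωB97M-V/def2-TZVP gives this step a reaction energy of -3.0 kcal/mol. In electronic energy the step is therefore downhill, not uphill.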